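Which way round does `[O-][N+]#CC(F)(F)F` add across the double bond of `CC1=CCCC1=O`, and what does each way involve?

Start with what the drawings show. Take `FC(F)(F)[C:1]#[N+:7][O-:4]`. C1 carries the trifluoromethyl group and is triple-bonded to N7, which bears a formal positive charge, while O4 at the far end bears a formal negative charge. The two ends of this chain are C1 and O4, with N7 between them. Now take `C[C:5]1=[CH:6]CCC1=O`. This is a ring of five atoms with one double bond, between C5 and C6. C5 carries the methyl group and is bonded directly to the ring carbonyl carbon. C6 carries one hydrogen, and its other ring neighbour is a methylene group. The two alkene carbons therefore differ: C5 has no hydrogen, and C6 has one.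

Two ends can meet two carbons in two ways. On path 2, C1-C6 forms and O4-C5 forms: `FC(F)(F)[C:1]#[N+:7][O-:4].C[C:5]1=[CH:6]CCC1=O>>C[C@@:5]12C(=O)CC[C@@H:6]1[C:1](C(F)(F)F)=[N:7][O:4]2`. On path 1, C1-C5 forms and O4-C6 forms: `FC(F)(F)[C:1]#[N+:7][O-:4].C[C:5]1=[CH:6]CCC1=O>>C[C@@:5]12C(=O)CC[C@@H:6]1[O:4][N:7]=[C:1]2C(F)(F)F`. On either path C5-C6 drops to a single bond and C1-N7 drops to a double bond. Each product has a new five-membered ring of C1, N7, O4, C5 and C6, fused to the old carbon ring at C5 and C6. Path 2 leads to `C[C@:5]12[O:4][N:7]=[C:1](C(F)(F)F)[C@H:6]1CCC2=O`, with O4 on the carbon that bears the methyl group. Path 1 leads to `C[C@@:5]12C(=O)CC[C@@H:6]1[O:4][N:7]=[C:1]2C(F)(F)F`, with C1 on that carbon.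

What would one expect from the structures alone? The forecaster reasoned that C5 would be the awkward site, since it carried both the methyl group and the carbonyl. The forecaster argued that path 1 would force the trifluoromethyl group on C1 against those two neighbours. It reasoned that the small oxygen end would sit on C5 with less trouble. The forecaster thought that the carbonyl would make C6 the electrophilic end of the double bond, with the larger frontier orbital lobe. It mistakenly reasoned that C1 would carry the larger lobe of the dipole, though the orbital that meets an electrophile, the nitrile oxide's HOMO, is largest on the oxygen, and from that premise it argued that overlap would be best with C1 on C6. The forecaster expected that path 2 would have the lower barrier.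

One convention first: the level is ωB97M-V/def2-TZVP//B3LYP-D3(BJ)/def2-SVP in the gas phase and the energies are given in electronic energy, unless something else is named; a barrier is counted from the separated molecules. The blind forecast that path 2 would have the lower barrier does not hold: the barrier in electronic energy above the separated molecules at ωB97M-V/def2-TZVP//B3LYP-D3(BJ)/def2-SVP in the gas phase on path 2, 12.2 kcal/mol, and that on path 1, 12.8 kcal/mol, are about the same.

So what do the two transition states look like? In both, the reacting atoms form a ring of five atoms: C1, N7, O4 and the two alkene carbons. One more convention, for what comes next: by bond order is meant the Wiberg bond order in the IAO basis, at B3LYP-D3(BJ)/def2-SVP.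

On path 2 the optimised structure has C1-C6 at 2.17 Å and O4-C5 at 2.54 Å at the transition state of path 2. Measured by bond order, C1-C6 has covered 31% of the way to its product bond order, and O4-C5 has covered 16% of the way to its product bond order.

Path 1 has C1-C5 at 2.23 Å and O4-C6 at 2.32 Å at the transition state of path 1. Here, C1-C5 has covered 28% of the way to its product bond order, and O4-C6 has covered 25% of the way to its product bond order.

As for where on the way these saddle points stand, the transition state is early in both paths.

Now the two paths side by side: the barrier in electronic energy above the separated molecules at ωB97M-V/def2-TZVP//B3LYP-D3(BJ)/def2-SVP in the gas phase of path 1 and that of path 2 lie 0.6 kcal/mol apart, which counts as about the same. Path 2 and path 1 lie too close to name a winner.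

And the products of the two pairings? The reaction energy in electronic energy between the separate, relaxed molecules of the two sides at ωB97M-V/def2-TZVP//B3LYP-D3(BJ)/def2-SVP in the gas phase on path 2, -50.5 kcal/mol, and that on path 1, -50.0 kcal/mol, are about the same.

One more pair of numbers for the same two transition states: the barrier in electronic energy above the separated molecules at B3LYP-D3(BJ)/def2-SVP in the gas phase on path 1, 7.4 kcal/mol, is higher than that on path 2, 6.2 kcal/mol.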